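I start from the drawing, and I read it group by group: `COC(=O)[c:4]1c(=O)o[cH:8][cH:7][cH:6]1.CO[C:3](C)=[CH2:5]>>COC(=O)[C@:4]12C(=O)O[C@H:8]([CH:7]=[CH:6]1)[C@@:3](C)(OC)[CH2:5]2`

C4 carries the ester group and is bonded to the ring carbonyl carbon. C8 carries one hydrogen and is bonded to the ring oxygen. In the other molecule, C3 carries a methoxy group and a methyl group, and C5 is a methylene end. Two bonds form: C4-C5 and C8-C3. C5-C3 drops to a single bond. C4-C6 and C7-C8 drop to single bonds as well. C6-C7 rises to a double bond.

As drawn, from left to right, this step is a Diels-Alder reaction of a 2-pyrone with an alkene.

One saddle point lies between these two sides, so I ask what I mean by its barrier. Which number do I write down as a start? How far does it move when I change the kind of energy? How far does it move when I keep the geometries and change the method?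

I fix my convention now: unless something else is named, an energy here is an electronic energy at ωB97M-V/def2-TZVP on geometries from B3LYP-D3(BJ)/def2-SVP in the gas phase, and a barrier is counted from the separated molecules. My starting number is a barrier in electronic energy above the separated molecules at ωB97M-V/def2-TZVP//B3LYP-D3(BJ)/def2-SVP in the gas phase that comes to 25.0 kcal/mol.

I go to the next kind of energy and add the zero-point term. That gives a barrier in electronic energy with zero-point energy above the separated molecules at ωB97M-V/def2-TZVP//B3LYP-D3(BJ)/def2-SVP in the gas phase that comes to 26.4 kcal/mol. Going from electronic energy to electronic energy with zero-point energy at B3LYP-D3(BJ)/def2-SVP in the gas phase raises the barrier, counted from the separated molecules, by 1.4 kcal/mol.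

Enthalpy is my next stop. Here I write down a barrier in enthalpy above the separated molecules at ωB97M-V/def2-TZVP//B3LYP-D3(BJ)/def2-SVP in the gas phase that comes to 25.6 kcal/mol. Going from electronic energy to enthalpy at B3LYP-D3(BJ)/def2-SVP in the gas phase moves the barrier, counted from the separated molecules, by 0.6 kcal/mol, which counts as about the same.

Now free energy, with every vibration treated as harmonic. The calculation has a barrier in free energy (harmonic, 1 atm) above the separated molecules at ωB97M-V/def2-TZVP//B3LYP-D3(BJ)/def2-SVP in the gas phase that comes to 40.9 kcal/mol. Going from electronic energy to free energy (harmonic, 1 atm) at B3LYP-D3(BJ)/def2-SVP in the gas phase raises the barrier, counted from the separated molecules, by 15.9 kcal/mol.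

I change the treatment of the soft vibrations next. The treatment of low modes after Grimme gives each vibration an entropy between that of a harmonic oscillator and that of a free rotor, closer to the rotor the softer the vibration, while zero-point energy and enthalpy stay harmonic. With it I note a barrier in free energy (low modes after Grimme, 1 atm) above the separated molecules at ωB97M-V/def2-TZVP//B3LYP-D3(BJ)/def2-SVP in the gas phase that comes to 41.0 kcal/mol. Going from electronic energy to free energy (low modes after Grimme, 1 atm) at B3LYP-D3(BJ)/def2-SVP in the gas phase raises the barrier, counted from the separated molecules, by 16.0 kcal/mol.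

The standard state is the last thing I change in the kind of energy. With harmonic vibrations I have a barrier in free energy (harmonic, 1 M) above the separated molecules at ωB97M-V/def2-TZVP//B3LYP-D3(BJ)/def2-SVP in the gas phase that comes to 39.0 kcal/mol. Going from electronic energy to free energy (harmonic, 1 M) at B3LYP-D3(BJ)/def2-SVP in the gas phase raises the barrier, counted from the separated molecules, by 14.0 kcal/mol. With the low modes treated after Grimme I have a barrier in free energy (low modes after Grimme, 1 M) above the separated molecules at ωB97M-V/def2-TZVP//B3LYP-D3(BJ)/def2-SVP in the gas phase that comes to 39.1 kcal/mol. Going from electronic energy to free energy (low modes after Grimme, 1 M) at B3LYP-D3(BJ)/def2-SVP in the gas phase raises the barrier, counted from the separated molecules, by 14.1 kcal/mol.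

That finishes the kinds of energy. I keep the geometries as they are. I set the methods side by side: on the geometries optimised at B3LYP-D3(BJ)/def2-SVP, the saddle point's and those of the minima on both sides, the barrier in electronic energy above the separated molecules in the gas phase comes to 20.3 kcal/mol at B3LYP-D3(BJ)/def2-SVP, 32.8 kcal/mol at B3LYP/6-31G(d), 20.5 kcal/mol at M06-2X/6-31G(d), 25.2 kcal/mol at M06-2X/def2-TZVP and 25.0 kcal/mol at ωB97M-V/def2-TZVP.

Now I take each method against the one that made the geometries. I begin with the entry that stands apart in that row. In electronic energy in the gas phase, the change from B3LYP-D3(BJ)/def2-SVP to B3LYP/6-31G(d)//B3LYP-D3(BJ)/def2-SVP raises the barrier, counted from the separated molecules, by 12.5 kcal/mol. I move on to the second comparison. In electronic energy in the gas phase, the change from B3LYP-D3(BJ)/def2-SVP to M06-2X/6-31G(d)//B3LYP-D3(BJ)/def2-SVP moves the barrier, counted from the separated molecules, by 0.2 kcal/mol, which counts as about the same. I finish with the third comparison. In electronic energy in the gas phase, the change from B3LYP-D3(BJ)/def2-SVP to M06-2X/def2-TZVP//B3LYP-D3(BJ)/def2-SVP raises the barrier, counted from the separated molecules, by 4.9 kcal/mol.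

One question remains: where does the step lead? It leads to `COC(=O)[C@@]12C=C[C@@H](OC1=O)[C@@](C)(OC)C2`. The step has a reaction energy of -7.9 kcal/mol in electronic energy between the minima at the two ends of the path at B3LYP-D3(BJ)/def2-SVP in the gas phase. It also has a reaction energy of -16.3 kcal/mol in electronic energy between the minima at the two ends of the path at ωB97M-V/def2-TZVP//B3LYP-D3(BJ)/def2-SVP in the gas phase.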